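Question: which bonds are made and which are lost in the step `C[C:1](C#N)=[N+:8]=[N-:4].N#C[C:2]#[CH:9]>>C[C@@:1]1(C#N)[N:8]=[N:4][C:2](C#N)=[CH:9]1`, and what is its barrier?

The step drawn here, read from left to right, is a 1,3-dipolar cycloaddition of a diazo compound to an alkyne.

Two bonds have to be made: C1-C9 joins the diazo carbon to the alkyne carbon that carries a hydrogen, and N4-C2 joins the terminal nitrogen to the alkyne carbon that carries a cyano group. No bond breaks outright in the drawing. C1-N8, a double bond in the diazo compound, drops to a single bond, and C9-C2, a triple bond in the alkyne, becomes a double bond. In the diazo compound, C1, N8 and N4 form an unbranched chain, with the positive formal charge on N8 and the negative one on N4, and C1 also carries a methyl group and a cyano group. The product has no formal charges, and C1, N8, N4, C2 and C9 make up its five-membered ring. C1 there has four different partners, namely the methyl group, the cyano group, N8 and C9, and the product is drawn as one enantiomer.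

Each barrier stands above the separated molecules; the structures are the gas-phase ones throughout, and a solvent model is laid on them in single-point calculations; every barrier here is an electronic energy at B3LYP-D3(BJ)/def2-SVP. For this step a barrier of 10.9 kcal/mol in a conductor-like polarizable continuum model of acetonitrile stands beside one of 10.1 kcal/mol in the SMD (solvation model based on density) continuum model of acetonitrile, and the shift is -0.8 kcal/mol. Among the steps counted for the class, 520 in all, the shift of the barrier has -0.8 kcal/mol as its median and -1.3 kcal/mol to -0.2 kcal/mol as the span of eight in ten; this step is one of the counted; it lies within that span. Turning to a further step of this class, the barrier in the SMD model of acetonitrile is estimated as the one in the conductor-like model of acetonitrile less 0.8 kcal/mol, in most cases within 0.6 kcal/mol (so far does the span reach from its median); that margin is on the change of model alone; at 0.6 kcal/mol the margin is over half of the median's 0.8 kcal/mol: the rule says which way the barrier shifts rather than how far. For the step at hand, 10.9 kcal/mol less 0.8 kcal/mol gives 10.1 kcal/mol, the very value computed in the SMD model of acetonitrile, to the tenth; with nothing taken off the gap would be 0.8 kcal/mol.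

How often such an estimate holds was counted on some computed cases of the class; for further cases it may hold less often.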